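`C=[C:2](NN)[CH:7]1[O:5][CH:9]1O`

Two bonds break and one forms in this step: C7-C2 breaks, C9-O5 breaks, and C9-C2 forms. The starting structure is `C=[C:2](NN)[CH:7]1[O:5][CH:9]1O`, the result is `C=[C:2](NN)[CH:9](O)[CH:7]=[O:5]`.

What do the drawn structures say about these atoms? In the starting material C7, O5 and C9 make up an epoxide ring. C7 carries the alkenyl carbon C2, and C9 carries a hydroxyl group. In the result the carbon substituent stands on C9, the ring is gone, and C7-O5 rises to a double bond, an aldehyde. So C2 moves from one ring carbon to its neighbour while the ring oxygen stays with C7.

Which atoms take part at the saddle point? C2, C7, O5 and C9 are the reacting atoms, and at the saddle point they form a ring of four atoms.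

Where do the geometries come from? The saddle point and the minima on both sides of it were optimised at B3LYP-D3(BJ)/def2-SVP; each further level enters as a single point on those structures. As for the convention, barriers are counted from the minimum at the reactant end of the path; unless something else is named they are given in electronic energy, in the gas phase, at B3LYP-D3(BJ)/def2-SVP.

How high is the climb, and how does the number change from one level to the next? According to the calculation, the barrier in electronic energy above the minimum at the reactant end of the path in the gas phase, always with the saddle point and the minima on both sides as optimised at B3LYP-D3(BJ)/def2-SVP, comes to 45.0 kcal/mol at B3LYP-D3(BJ)/def2-SVP, 46.2 kcal/mol at B3LYP/def2-SVP and 48.9 kcal/mol at ωB97M-V/def2-TZVP.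

What does the step give back? At the level of the optimisation the calculation gives a reaction energy in electronic energy between the minima at the two ends of the path at B3LYP-D3(BJ)/def2-SVP in the gas phase that comes to -13.5 kcal/mol. Leaving out the dispersion term gives a reaction energy in electronic energy between the minima at the two ends of the path at B3LYP/def2-SVP//B3LYP-D3(BJ)/def2-SVP in the gas phase that comes to -12.3 kcal/mol. The third level yields a reaction energy in electronic energy between the minima at the two ends of the path at ωB97M-V/def2-TZVP//B3LYP-D3(BJ)/def2-SVP in the gas phase that comes to -10.9 kcal/mol.

What is the share of the dispersion term in the barrier? The calculation finds that at B3LYP-D3(BJ)/def2-SVP, in electronic energy, the D3(BJ) dispersion term lowers the barrier, counted from the minimum at the reactant end of the path, by 1.3 kcal/mol.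

And how does the barrier respond to the change of level? Here going from B3LYP-D3(BJ)/def2-SVP to ωB97M-V/def2-TZVP//B3LYP-D3(BJ)/def2-SVP, in electronic energy in the gas phase, raises the barrier, counted from the minimum at the reactant end of the path, by 3.9 kcal/mol.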